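I start with the ring of atoms in which the bonds change, and I read it from the reaction as drawn: `Cl[C:2]#[N+:4][O-:7].O=C1C=CC(=O)N1C[CH:9]=[CH2:6]>>O=C1C=CC(=O)N1C[C@@H:9]1[O:7][N:4]=[C:2](Cl)[CH2:6]1`. At the saddle point the reacting atoms C2, N4, O7, C9 and C6 form a ring of five atoms. As drawn, from left to right, this step is a 1,3-dipolar cycloaddition of a nitrile oxide to an alkene. Now the structures, atom by atom. C2 carries the chlorine and a triple bond to N4. N4 carries O7, with a positive formal charge on N4 and a negative one on O7. In the other molecule C9 and C6 share a double bond. C6 is a methylene end. C9 carries the methylene group that leads to the ring nitrogen, and that ring with its two carbonyl groups is drawn alike on both sides. Two bonds form: C2-C6 and O7-C9. C6-C9 drops to a single bond. C2-N4 drops to a double bond. The chlorine stays on C2.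

That settles the drawing. The saddle point and the minima on both sides were optimised at B3LYP-D3(BJ)/def2-SVP. The other levels are single points on those geometries. How high is the barrier at the geometry's own level? What does each other level give? What follows is electronic energy at B3LYP-D3(BJ)/def2-SVP in the gas phase wherever nothing else is named, with each barrier counted from the separated molecules. I begin with the two molecules apart, and the calculation gives a barrier in electronic energy above the separated molecules at B3LYP-D3(BJ)/def2-SVP in the gas phase that comes to 1.1 kcal/mol. And from the complex of the two partners, how high is the saddle point? I write down a barrier in electronic energy above the complex of the two partners at B3LYP-D3(BJ)/def2-SVP in the gas phase that comes to 9.7 kcal/mol. Counted from the complex of the two partners the barrier in electronic energy at B3LYP-D3(BJ)/def2-SVP in the gas phase is 8.6 kcal/mol higher than counted from the separated molecules. The depth of the complex is no sharp number here: in a double-zeta basis close partners borrow each other's basis functions, and that lowers both the complex and the transition state by a few kcal/mol against the separated molecules. The whole step comes with a -57.6 kcal/mol reaction energy in electronic energy between the separate, relaxed molecules of the two sides at B3LYP-D3(BJ)/def2-SVP in the gas phase.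

Next I keep the basis set and change the name on the level: PBE0-D3(BJ)/def2-SVP. The step now has a barrier in electronic energy above the separated molecules at PBE0-D3(BJ)/def2-SVP//B3LYP-D3(BJ)/def2-SVP in the gas phase that comes to 2.1 kcal/mol. I note the shift. In electronic energy in the gas phase, the change from B3LYP-D3(BJ)/def2-SVP to PBE0-D3(BJ)/def2-SVP//B3LYP-D3(BJ)/def2-SVP raises the barrier, counted from the separated molecules, by 1.1 kcal/mol. For the two sides of the reaction I note a -63.8 kcal/mol reaction energy in electronic energy between the separate, relaxed molecules of the two sides at PBE0-D3(BJ)/def2-SVP//B3LYP-D3(BJ)/def2-SVP in the gas phase.

One level remains, M06-2X/6-31G(d), and it has a basis set of its own. Here the step has a barrier in electronic energy above the separated molecules at M06-2X/6-31G(d)//B3LYP-D3(BJ)/def2-SVP in the gas phase that comes to 4.7 kcal/mol. Again I note the shift. In electronic energy in the gas phase, the change from B3LYP-D3(BJ)/def2-SVP to M06-2X/6-31G(d)//B3LYP-D3(BJ)/def2-SVP raises the barrier, counted from the separated molecules, by 3.6 kcal/mol. For the two sides of the reaction I close with a -69.4 kcal/mol reaction energy in electronic energy between the separate, relaxed molecules of the two sides at M06-2X/6-31G(d)//B3LYP-D3(BJ)/def2-SVP in the gas phase. Outside that comparison, ωB97M-V/def2-TZVP, which benchmarks usually find more accurate, gives this step a reaction energy of -63.8 kcal/mol on the same geometries.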